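What sits on the reacting atoms in `COC(=O)C[N+:5](=[CH2:6])[O-:4].COC[CH:3]=[CH2:8]>>COC[C@@H:3]1[CH2:6][N:5](CC(=O)OC)[O:4][CH2:8]1`? C6 carries two hydrogens and nothing else. N5 carries O4 and a methylene that bears the ester group. On the other partner, C8 is a bare methylene end and C3 bears the methoxymethyl group.

As drawn, from left to right, this step is a 1,3-dipolar cycloaddition of a nitrone to an alkene.

Which bonds change? C6-C3 forms and O4-C8 forms, and a ring of five atoms closes. C6-N5 drops to a single bond, and C3-C8 drops to a single bond. The transition state is endo, with the methoxymethyl group as the reference.

What can be foreseen from these structures alone? The forecaster reasoned that the unsubstituted C6 should make the dipole small and reactive. It thought the alkene would be a simple one, with the methoxymethyl group doing little electronically. It expected this orientation, with C6 on C3 and O4 on C8, to lie a bit above the best possible route. For the energy of the whole step, the forecaster reasoned that trading two pi bonds for two sigma bonds should be strongly favourable, and that losing the charge separation of the dipole should help. It expected the five-membered ring and the weak nitrogen-oxygen single bond to take some of that back.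

How high is the barrier in the calculation? Here the level is ωB97M-V/def2-TZVP//B3LYP-D3(BJ)/def2-SVP in the gas phase, energies are told in electronic energy and a barrier is measured from the separated molecules, save where something else is named. The step has a 9.9 kcal/mol barrier in electronic energy above the separated molecules at ωB97M-V/def2-TZVP//B3LYP-D3(BJ)/def2-SVP in the gas phase. The blind forecast of 15.0 kcal/mol for the barrier in electronic energy above the separated molecules at ωB97M-V/def2-TZVP//B3LYP-D3(BJ)/def2-SVP in the gas phase lies 5.1 kcal/mol over the calculated value.

What does each kind of energy make of the same saddle point? Zero-point energy is the vibrational energy that a molecule keeps even at absolute zero. With that term the step has a 12.0 kcal/mol barrier in electronic energy with zero-point energy above the separated molecules at ωB97M-V/def2-TZVP//B3LYP-D3(BJ)/def2-SVP in the gas phase. Thermal terms then give an 11.0 kcal/mol barrier in enthalpy above the separated molecules at ωB97M-V/def2-TZVP//B3LYP-D3(BJ)/def2-SVP in the gas phase. The next kind brings a 26.0 kcal/mol barrier in free energy (harmonic, 1 atm) above the separated molecules at ωB97M-V/def2-TZVP//B3LYP-D3(BJ)/def2-SVP in the gas phase. Its treatment of the low modes matters next, and the step shows a 26.3 kcal/mol barrier in free energy (low modes after Grimme, 1 atm) above the separated molecules at ωB97M-V/def2-TZVP//B3LYP-D3(BJ)/def2-SVP in the gas phase. The standard state comes last, with a 24.1 kcal/mol barrier in free energy (harmonic, 1 M) above the separated molecules at ωB97M-V/def2-TZVP//B3LYP-D3(BJ)/def2-SVP in the gas phase. The combined treatment yields a 24.4 kcal/mol barrier in free energy (low modes after Grimme, 1 M) above the separated molecules at ωB97M-V/def2-TZVP//B3LYP-D3(BJ)/def2-SVP in the gas phase.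

From where is the count taken? The two partners also form a complex at the reactant end of the path, and this minimum is a starting point of its own. From it the step has a 15.8 kcal/mol barrier in electronic energy above the complex of the two partners at ωB97M-V/def2-TZVP//B3LYP-D3(BJ)/def2-SVP in the gas phase. The enthalpy count from there gives a 15.4 kcal/mol barrier in enthalpy above the complex of the two partners at ωB97M-V/def2-TZVP//B3LYP-D3(BJ)/def2-SVP in the gas phase. The same start yields an 18.2 kcal/mol barrier in free energy (low modes after Grimme, 1 M) above the complex of the two partners at ωB97M-V/def2-TZVP//B3LYP-D3(BJ)/def2-SVP in the gas phase.

How far apart do the two zeros lie?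

Counted from the complex of the two partners the barrier in electronic energy at B3LYP-D3(BJ)/def2-SVP in the gas phase is 9.4 kcal/mol higher than counted from the separated molecules. The depth of the complex is no sharp number here: in a double-zeta basis close partners borrow each other's basis functions, and that lowers both the complex and the transition state by a few kcal/mol against the separated molecules.

Where does the step lead? The step has a reaction energy of -36.6 kcal/mol in electronic energy between the separate, relaxed molecules of the two sides at ωB97M-V/def2-TZVP//B3LYP-D3(BJ)/def2-SVP in the gas phase. The blind forecast of -30.0 kcal/mol for the reaction energy in electronic energy between the separate, relaxed molecules of the two sides at ωB97M-V/def2-TZVP//B3LYP-D3(BJ)/def2-SVP in the gas phase lies 6.6 kcal/mol over the calculated value. The path shows a reaction energy of -29.1 kcal/mol in electronic energy between the minima at the two ends of the path at ωB97M-V/def2-TZVP//B3LYP-D3(BJ)/def2-SVP in the gas phase. The path also shows a reaction energy of -22.8 kcal/mol in electronic energy between the minima at the two ends of the path at B3LYP-D3(BJ)/def2-SVP in the gas phase.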